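The bonds to be made in `C/[N+:9]([CH2-:2])=[CH:6]/C.CC[C:7]#[C:3]C>>CC[C:7]1=[C:3](C)[C@@H:6](C)[N:9](C)[CH2:2]1` are C6-C3 and C2-C7. The step drawn here, read from left to right, is a 1,3-dipolar cycloaddition of an azomethine ylide to an alkyne. In the ylide `C/[N+:9]([CH2-:2])=[CH:6]/C`, N9 stands between C2 and C6 and carries a methyl group and a formal positive charge. C2 is a methylene end with a formal negative charge, and C6, joined to N9 by a double bond, bears one hydrogen and a methyl group. The alkyne `CC[C:7]#[C:3]C` is internal and unsymmetrical: C3 carries a methyl group and C7 an ethyl group. As drawn, the methyl-bearing C3 bonds to C6 and the ethyl-bearing C7 bonds to the methylene end C2. C6-N9 drops to a single bond, and the triple bond C3-C7 drops to a double bond. The product `CC[C:7]1=[C:3](C)[C@@H:6](C)[N:9](C)[CH2:2]1` is a neutral five-membered ring that holds this double bond; N9 now has three single bonds and no formal charge, C6 is a stereocentre bearing hydrogen and methyl, and C2 is a ring methylene group between N9 and C7. Electronic energies in the gas phase, barriers from the separated molecules; both levels on geometries from B3LYP-D3(BJ)/def2-SVP. 2.1 kcal/mol at B3LYP-D3(BJ)/def2-SVP, 4.9 kcal/mol at ωB97M-V/def2-TZVP: this step's barrier moves by +2.8 kcal/mol between the two. Computed alike, 209 steps of its class show a median move of +2.8 kcal/mol; eight of ten of those steps lie between +1.9 kcal/mol and +3.7 kcal/mol: this step lies inside that span. The ωB97M-V/def2-TZVP barrier of a next step computed alike is estimated from its B3LYP-D3(BJ)/def2-SVP barrier by adding the class's median, and 0.9 kcal/mol is the allowance: it held in eight of ten or more of these steps. Before anything is added, this step's two barriers stand 2.8 kcal/mol apart; after the median is added the sum, 4.9 kcal/mol, stands 0.0 kcal/mol away, within the allowance. This step is one of the 209 steps counted.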